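`COc1cccc[c:3]1[NH:4][C:2](=[O:5])[c:6]1c2c(s[c:1]1NC(=O)C(F)(F)F)CCCCC2`

The part that moves is the bond C2-N4, which joins the carbonyl carbon to the amide nitrogen. `COc1cccc[c:3]1[NH:4][C:2](=[O:5])[c:6]1c2c(s[c:1]1NC(=O)C(F)(F)F)CCCCC2`

The step is a rotation about the carbon-nitrogen bond of an N-aryl amide. On the board we have a thiophene fused to a saturated ring: C6 carries the carbonyl carbon C2, C1 carries the trifluoroacetamido group, and N4 carries H4 and an anisyl ring through C3, with the methoxy group on the ring carbon next to C3. OrbMol v2, a neural network potential, gave the numbers.

We begin the forecast with the usual secondary amide geometry, C3 syn to O5 and H4 pointing away, where H4 touches the ortho methoxy oxygen, the anisyl ring stays almost in the amide plane, and the trifluoroacetamido hydrogen on C1 bonds to O5 and locks the thiophene to the carbonyl. Turning about C2-N4 breaks the delocalisation of the nitrogen lone pair into the carbonyl, and we take the usual gas-phase price for a secondary amide as our starting point. Here the aryl ring shares that lone pair and the electron-rich thiophene feeds the carbonyl, so the amide resonance is weaker and we take something off that price, though losing the contact between H4 and the methoxy oxygen puts a little back. At the end we see the aryl group anti to O5, pushed toward C6 and the methylene of the saturated ring, and it must twist out of plane, giving up conjugation and the methoxy contact while the hydrogen bond to O5 can survive. We therefore charge the end state above what an unhindered anilide pays. At the saddle we picture the bond losing its double-bond character and the nitrogen pyramidalising, and we stretch C2-N4 to suit.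

The scale is gas-phase electronic energy, and a barrier counts from the first minimum. We read a climb of 15.1 kcal/mol to the saddle point. Only one starting conformer was followed. For the barrier the guess was 17.5 kcal/mol, 2.4 kcal/mol too high. The step ends 2.2 kcal/mol above its start, and we write down 12.9 kcal/mol for the reverse step. The guess for end minus start, 6.5 kcal/mol, lay 4.3 kcal/mol too high.

Now we walk the atoms through the turn. C3 and H4 trade places: C3 is on the side of O5 before the turn, H4 after the turn. Before the turn the torsion angle O5-C2-N4-H4 is about 170°, at the saddle point 68°, after the turn about 10°. The dihedral angle O5-C2-N4-C3 is about -5° before the turn, -61° at the saddle point and about -160° after the turn. At the saddle point C3 and H4 straddle the carbonyl plane and lean toward O5.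

We go back to the bond we started from. C2-N4 moves from 1.36 Å through 1.44 Å at the saddle point to 1.36 Å. The forecast of 1.43 Å for the axis at the saddle point was 0.01 Å too short. The sum of the three bond angles at N4 moves from 360° through about 340° at the saddle point to 360°.

Then we look outward to the neighbours. The group joined through C3-N4 turns as well. A turn about C2-C6 comes with the motion. At the saddle point C2-C6 comes to 1.46 Å; it is 1.48 Å before the turn and 1.48 Å after the turn. Before the turn the departure from flat about C2-C6 is about 30°, at the saddle point about 15°, after the turn about 40°.

Only one of the two ways over the top was computed. We box that remark on the board and add a footnote. The potential was fitted to ωB97M-V/def2-TZVPD.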